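`[N-:4]=[N+:1]=[O:2].Fc1cc(F)cc([C:9]#[CH:7])c1`

On the alkyne, C9 bears the difluorophenyl ring, whose two fluorine atoms both stand meta to the triple bond, and C7 bears a single hydrogen. In nitrous oxide, the central nitrogen N1 links the terminal nitrogen N4 to the oxygen O2; as drawn, N1 carries a positive formal charge and N4 a negative one. The reaction as drawn is `[N-:4]=[N+:1]=[O:2].Fc1cc(F)cc([C:9]#[CH:7])c1>>Fc1cc(F)cc(-[c:9]2[n:4][n:1][o:2][cH:7]2)c1`. The step drawn here, read from left to right, is a 1,3-dipolar cycloaddition of nitrous oxide to an alkyne. The bonds O2-C7 and N4-C9 form, so the oxygen goes to the hydrogen-bearing carbon and N4 goes to the aryl-bearing carbon. The product holds a five-membered ring of C9, N4, N1, O2 and C7, with the aryl group on C9.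

The forecaster reasoned that nitrous oxide would be a poor dipole because its linear cumulated pi system would resist the bending needed for a cyclic geometry. The forecaster thought the aryl ring and the two fluorine atoms would activate the alkyne somewhat. It reasoned that the pairing of N4 with C9 would be the less well matched orientation. The barrier would then be set by the price of bending the dipole and by this poorer match. Trading two pi bonds for two sigma bonds should release energy. The forecaster argued that loss of the stable dipole and a weak nitrogen-oxygen single bond would take back part of that gain. The step should still run downhill.

Throughout, energies are given in electronic energy at ωB97M-V/def2-TZVP//B3LYP-D3(BJ)/def2-SVP in the gas phase and a barrier is counted from the separated molecules, unless something else is named. The saddle point of this step has a 30.0 kcal/mol barrier at ωB97M-V/def2-TZVP//B3LYP-D3(BJ)/def2-SVP in the gas phase, in electronic energy, above the separated molecules. The blind forecast of 31.0 kcal/mol for the barrier in electronic energy above the separated molecules at ωB97M-V/def2-TZVP//B3LYP-D3(BJ)/def2-SVP in the gas phase was 1.0 kcal/mol too high, which counts as a hit.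

That one saddle point carries several barriers, one for each kind of energy. With zero-point energy included, the calculation finds a 30.7 kcal/mol barrier at ωB97M-V/def2-TZVP//B3LYP-D3(BJ)/def2-SVP in the gas phase, in electronic energy with zero-point energy, above the separated molecules. The enthalpy comes out as a 30.1 kcal/mol barrier at ωB97M-V/def2-TZVP//B3LYP-D3(BJ)/def2-SVP in the gas phase, in enthalpy, above the separated molecules. Free energy brings a 40.2 kcal/mol barrier at ωB97M-V/def2-TZVP//B3LYP-D3(BJ)/def2-SVP in the gas phase, in free energy (harmonic, 1 atm), above the separated molecules. The low modes after Grimme give a 41.1 kcal/mol barrier at ωB97M-V/def2-TZVP//B3LYP-D3(BJ)/def2-SVP in the gas phase, in free energy (low modes after Grimme, 1 atm), above the separated molecules. The standard state of a free energy for dissolved molecules is the reference concentration at which each species is counted, a molar scale in place of a gas pressure. On the molar scale, the harmonic treatment yields a 38.3 kcal/mol barrier at ωB97M-V/def2-TZVP//B3LYP-D3(BJ)/def2-SVP in the gas phase, in free energy (harmonic, 1 M), above the separated molecules. On that scale, the low modes after Grimme yield a 39.2 kcal/mol barrier at ωB97M-V/def2-TZVP//B3LYP-D3(BJ)/def2-SVP in the gas phase, in free energy (low modes after Grimme, 1 M), above the separated molecules.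

The next question is what other levels make of the same structures. Keeping the structures of the saddle point and of the minima on both sides as B3LYP-D3(BJ)/def2-SVP gave them, the barrier in electronic energy above the separated molecules in the gas phase is 24.6 kcal/mol at B3LYP-D3(BJ)/def2-SVP, 27.2 kcal/mol at B3LYP/6-31G(d), 30.6 kcal/mol at ωB97X-D/6-311+G(d,p) and 30.0 kcal/mol at ωB97M-V/def2-TZVP. Against the geometry's own level, from B3LYP-D3(BJ)/def2-SVP to B3LYP/6-31G(d)//B3LYP-D3(BJ)/def2-SVP the barrier, counted from the separated molecules, rises by 2.6 kcal/mol; both barriers are in electronic energy in the gas phase. In the same comparison, from B3LYP-D3(BJ)/def2-SVP to ωB97X-D/6-311+G(d,p)//B3LYP-D3(BJ)/def2-SVP the barrier, counted from the separated molecules, rises by 6.0 kcal/mol; both barriers are in electronic energy in the gas phase.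

A continuum medium comes last. For toluene, at B3LYP-D3(BJ)/def2-SVP, in electronic energy, a conductor-like polarizable continuum model of toluene in place of the gas phase raises the barrier, counted from the separated molecules, by 1.1 kcal/mol; at B3LYP-D3(BJ)/def2-SVP, in electronic energy, the SMD (solvation model based on density) continuum model of toluene in place of the gas phase moves the barrier, counted from the separated molecules, by 0.1 kcal/mol: the two values count as about the same. For acetonitrile, at B3LYP-D3(BJ)/def2-SVP, in electronic energy, a conductor-like polarizable continuum model of acetonitrile in place of the gas phase raises the barrier, counted from the separated molecules, by 1.9 kcal/mol; at B3LYP-D3(BJ)/def2-SVP, in electronic energy, the SMD (solvation model based on density) continuum model of acetonitrile in place of the gas phase moves the barrier, counted from the separated molecules, by 0.7 kcal/mol: the two values count as about the same.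

Beyond the saddle point the path runs on to the ring. The geometry's own level gives a reaction energy of -40.8 kcal/mol at B3LYP-D3(BJ)/def2-SVP in the gas phase, in electronic energy, between the minima at the two ends of the path. The path ends with a reaction energy of -42.7 kcal/mol at ωB97M-V/def2-TZVP//B3LYP-D3(BJ)/def2-SVP in the gas phase, in electronic energy, between the minima at the two ends of the path. The separate molecules show a reaction energy of -45.2 kcal/mol at ωB97M-V/def2-TZVP//B3LYP-D3(BJ)/def2-SVP in the gas phase, in electronic energy, between the separate, relaxed molecules of the two sides. The blind forecast of -27.0 kcal/mol for the reaction energy in electronic energy between the separate, relaxed molecules of the two sides at ωB97M-V/def2-TZVP//B3LYP-D3(BJ)/def2-SVP in the gas phase was 18.2 kcal/mol too high.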